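I am looking at `N[C:5](C(O)C[CH3:8])=[O:3]>>N[C:5]1([OH:3])C(O)C[CH2:8]1`: which bonds change in this step, and how far does its barrier depend on the kind of calculation behind it?

Start with the bonds: C8-C5 and O3-H8 have to be made, C8-H8 has to be broken, and C5-O3 drops to a single bond. By its class are meant the steps of two public data sets, computed anew, that share its pattern of bonds formed, broken and changed in order between the same elements.

Now the molecule itself. The reactant is one open-chain amide with four carbons in its chain, and no second molecule takes part. C5 is the carbonyl carbon of the amide group: it carries O3 through the double bond, an amino group, and the chain. Next along the chain stands a carbon bearing a hydroxyl group and a hydrogen, then a methylene carbon, and at the end of the chain C8, a methyl carbon, with H8 as one of its three hydrogens. The step therefore links the two ends of this chain, the methyl carbon and the carbonyl carbon, and the hydrogen that O3 receives comes from that same methyl carbon. The amino group on C5 and the hydroxyl group on the chain have no bond among those that are made or broken. At the saddle point the reacting atoms C5, O3, H8 and C8 form a ring of four atoms.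

The product is a cyclobutane: the new C8-C5 bond closes a four-membered carbon ring, and C5 now bears the amino group and a new hydroxyl group made of O3 and the former H8, while C8 is a ring methylene.

The geometries come from B3LYP-D3(BJ)/def2-SVP; the barriers, electronic energies in the gas phase, count from the minimum at the reactant end of the path. From M06-2X/def2-TZVP to ωB97M-V/def2-TZVP this step's barrier goes from 86.4 kcal/mol to 84.8 kcal/mol: by -1.6 kcal/mol. Over 95 steps of the class, computed alike, that change has a median of -0.4 kcal/mol; its middle eight tenths run from -1.8 kcal/mol to +0.6 kcal/mol: this step lies inside that span. Between M06-2X/def2-TZVP and ωB97M-V/def2-TZVP the class's median move is small, -0.4 kcal/mol: on a next step of this class computed alike it is the allowance that counts: 1.4 kcal/mol around the barrier at M06-2X/def2-TZVP with the median added, as in eight of ten or more of these steps. This step's own sum, 86.0 kcal/mol, misses its barrier at ωB97M-V/def2-TZVP by 1.2 kcal/mol: within the allowance; without the median added the miss is 1.6 kcal/mol; this step is one of the 95 steps counted.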